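`O=c1o[cH:9][cH:3][cH:8][cH:1]1.Cc1ccc([CH:4]=[CH2:7])cc1>>Cc1ccc([C@H:4]2[C@@H:1]3C(=O)O[C@@H:9]([CH:3]=[CH:8]3)[CH2:7]2)cc1`

`O=c1o[cH:9][cH:3][cH:8][cH:1]1.c1ccc([CH:4]=[CH2:7])nc1>>O=C1O[C@H:9]2[CH:3]=[CH:8][C@@H:1]1[C@H:4](c1ccccn1)[CH2:7]2`

The pair shown is made of two reactions of a single class: from left to right as drawn, a Diels-Alder reaction of a 2-pyrone with an alkene each time.

The 4-methylphenyl member and the 2-pyridyl member share one left-hand partner, the pyrone, whose ring runs from C1 through C8 and C3 to C9, and is closed by the ring oxygen and the carbonyl carbon. Beside it stands an alkene in each member, with C7 as its methylene end and C4 as the carbon that bears an aromatic ring. The right-hand side of each reaction is one molecule, in which the two partners are joined. Two bonds form, C1-C4 and C9-C7, and no link between two atoms is gone. C4-C7 drops to a single bond. C1-C8 and C3-C9 each drop to a single bond, and C8-C3 rises to a double bond. C1 and C9 are now the bridgeheads of the product, linked through C4 and C7, through C8 and C3, and through the carbonyl carbon and the ring oxygen. The changed group is the aromatic ring on C4: 4-methylphenyl in the one member, 2-pyridyl in the other. On both sides it stands directly on an atom whose bonds change, C4, an alkene carbon on the left-hand side and a ring carbon bonded to C1 and C7 on the right-hand side. Within the group, the methyl carbon is attached para to the ring carbon that carries C4, and the ring nitrogen is bonded to that ring carbon itself.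

Lower means more negative or less positive, and a lower member is named only where the two differ by more than 1.0 kcal/mol; for both members the reaction energy is taken between the separate, relaxed molecules of the two sides, right-hand side less left-hand side; at neither level is a structure relaxed again: reactants and products stand as optimised at B3LYP-D3(BJ)/def2-SVP; what is compared throughout is the electronic reaction energy in the gas phase.

Taken at B3LYP/def2-SVP, the reaction energy is -13.6 kcal/mol in the 4-methylphenyl member's case and -14.8 kcal/mol in the 2-pyridyl member's; the two differ by 1.2 kcal/mol, with the 2-pyridyl member the lower.

The reaction energies at B3LYP-D3(BJ)/def2-SVP are -23.3 kcal/mol (the 4-methylphenyl member) and -24.3 kcal/mol (the 2-pyridyl member), 1.0 kcal/mol from each other: no lower member is named.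

On paper, the 2-pyridyl member's reaction forwards and the 4-methylphenyl member's backwards add up to an exchange, whose energy is the 2-pyridyl member's reaction energy less the 4-methylphenyl member's.

From B3LYP/def2-SVP to B3LYP-D3(BJ)/def2-SVP, -9.7 kcal/mol is the shift of the 4-methylphenyl member's reaction energy and -9.5 kcal/mol that of the 2-pyridyl member's; the difference was -1.2 kcal/mol and becomes -1.0 kcal/mol: a change of 0.2 kcal/mol.

For 178 pairs from 125 reactions of the class, a pair's difference changes by a median of 0.7 kcal/mol, against 9.7 kcal/mol for a reaction energy alone, both as sizes; in eight pairs out of ten the change is 1.2 kcal/mol or less; for the 131 pairs that can be ranked at B3LYP/def2-SVP, the ranking at B3LYP-D3(BJ)/def2-SVP is the same in 112, reversed in none and too close to call in 19; this pair is part of that count.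

If the pair is a new one of this class, no correction is applied: the difference at B3LYP/def2-SVP is taken over at B3LYP-D3(BJ)/def2-SVP, and eight times out of ten that misses by 1.2 kcal/mol or less; in 112 of the 131 ranked pairs the lower member stays the same; the 0.7 kcal/mol of a difference compares with 9.7 kcal/mol for a reaction energy on its own: at least double; what is measured is the change of level, not the error of either level.

In this pair the difference changes by 0.2 kcal/mol, within the rule's 1.2 kcal/mol; at B3LYP/def2-SVP the lower reaction energy belongs to the 2-pyridyl member; at B3LYP-D3(BJ)/def2-SVP the call is too close.

How often such an estimate holds was counted on some computed cases of the class; for further cases it may hold less often.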